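A carbonyl group stands between two carbons in the reactant, `CC[C@@H:5](CC(C)C)[C:1](=O)[CH:3]=[N+:4]=[N-:6]`: on one side C5, a stereogenic carbon bearing an ethyl group, an isobutyl group and a hydrogen; on the other C3, which bears one hydrogen and the diazo group. The labelled reaction is `CC[C@@H:5](CC(C)C)[C:1](=O)[CH:3]=[N+:4]=[N-:6]>>CC[C@@H:5](CC(C)C)[CH:3]=[C:1]=O.[N:4]#[N:6]`. The step drawn here, read from left to right, is a Wolff rearrangement.

The reactant is an alpha-diazo ketone with C1 as its carbonyl carbon. As drawn, C3 is double-bonded to N4, which carries a formal positive charge, and N4 is double-bonded to the terminal N6, which carries a formal negative charge. C3 is joined to C1 by a single bond, and C1 is joined to C5 by another.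

The changes begin at the carbon skeleton. The C5-C1 bond breaks and a new C5-C3 bond forms, within the same step, so the stereogenic carbon passes from the carbonyl carbon to its neighbour. The C3-N4 bond breaks, and N4 and N6 leave as dinitrogen, `[N:4]#[N:6]`, in which N4-N6 rises to a triple bond. C1-C3 rises to a double bond. The ethyl group, the isobutyl group and the hydrogen on C5 stay in place, as do the hydrogen on C3 and the oxygen on C1.

The organic product, `CC[C@H:5]([CH:3]=[C:1]=O)CC(C)C`, is a ketene with no formal charges: C1 now bears the oxygen and C3, each through a double bond, and C3 bears C5 in the place of the lost nitrogen. In the labelled drawings, C3 stands at C5 where C1 stood, under the same configuration mark.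

Both barriers are electronic energies in the gas phase, counted from the reactant at its lowest located minimum, on geometries from B3LYP-D3(BJ)/def2-SVP. This step's barrier is 42.3 kcal/mol at B3LYP/def2-SVP and 41.8 kcal/mol at B3LYP-D3(BJ)/def2-SVP: it moves by -0.5 kcal/mol. Among the 101 steps of its class computed alike the median move is 0.0 kcal/mol; between -0.7 kcal/mol and +0.8 kcal/mol lie eight of ten: this step lies inside that span. The class's median move, 0.0 kcal/mol, is small: what counts on a next step of this class computed alike is the allowance: the barrier at B3LYP/def2-SVP with the median added came within 0.8 kcal/mol of the barrier at B3LYP-D3(BJ)/def2-SVP in eight of ten or more of these steps. This step's own sum, 42.3 kcal/mol, misses its barrier at B3LYP-D3(BJ)/def2-SVP by 0.5 kcal/mol: within the allowance; with nothing added the two barriers lie 0.5 kcal/mol apart; this step is itself among the 101 steps counted. B3LYP-D3(BJ)/def2-SVP puts this step's barrier too high: on the same geometries ωB97M-V/def2-TZVP gives 33.7 kcal/mol.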